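The forecaster thought first of a ring of six reacting atoms, in which one hydrogen would change carbons while the molecule came apart into three closed-shell fragments. The drawn structures show what is meant. The reactant `C[N:7]([CH2:6][CH:3]=O)[C:4](C)(C)[CH3:8]` carries on N7 a tert-butyl group, whose quaternary carbon is C4, and a methylene C6 that bears the aldehyde carbon C3. On the product side stand `C[C:4](C)=[CH2:8]`, `C[N:7]=[CH2:6]` and `O=[CH2:3]`. Between these pictures C8-H8 breaks and C3-H8 forms. C4-N7 breaks, and C6-C3 breaks too. C4-C8 rises to a double bond, and C6-N7 rises to a double bond.

The forecaster reasoned that H8 sat on an unactivated methyl group, so that its bond to carbon would be strong and would have to stretch a good deal before the new bond to C3 could pay anything back. It reasoned that the nitrogen lone pair would help push the imine double bond into being, and it thought that this was the one feature making the step cheaper. The forecaster judged the bond from the methylene carbon to the carbonyl carbon to be of ordinary strength. The forecaster argued that three sigma bonds would be given up for one new sigma bond and two new pi bonds, so that the three separate products should lie above the reactant in energy. The forecaster concluded that the transition state should therefore look like the products, with the breaking bonds stretched. From this it expected a high barrier, of the kind it thought usual for thermal fragmentations of unactivated amines. It expected the new bond to H8 to be partly made but long, and the carbon-carbon bond to be substantially broken.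

Now the geometry of the saddle point. The calculation gives lengths of 1.29 Å for C3-H8 and 1.43 Å for C8-H8 and 2.03 Å for C4-N7 and 2.15 Å for C6-C3 at the transition state. On the two bonds that share the hydrogen: C3-H8 at the transition state, 1.29 Å, is shorter than C8-H8, 1.43 Å.

Lengths alone do not say what share of its change a bond has made, and for that a word on method is needed: the charges are IAO charges and the bond orders are of Wiberg's kind, in the IAO basis, at B3LYP-D3(BJ)/def2-SVP on the data set's geometries. The calculation gives C3-H8 with a bond order of 0.52 at the transition state and C8-H8 with a bond order of 0.38. For the two skeletal bonds, the bond order of C6-C3 at the transition state, 0.32, is smaller than that of C4-N7, 0.44. The two bonds that become double appear as C4-C8 with a bond order of 1.31 at the transition state and C6-N7 with a bond order of 1.53. On the share of change: the four forming and breaking bonds have made 60% of their change in bond order on average. The calculation also gives a synchronicity of 0.96 at the transition state.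

What does this cost? A word on conventions: energies are given in electronic energy at B3LYP-D3/TZVP in the gas phase, unless something else is named, and a barrier is counted from the reactant as the data set optimised it on its own. The RGD1 data set gives the energies, at B3LYP-D3/TZVP; ours, on the set's geometries, are the bond orders and charges, at B3LYP-D3(BJ)/def2-SVP; the set assigned the saddle point to this reaction with a trained classifier, and it reports no path followed from it at a DFT level. The calculation gives a barrier of 79.4 kcal/mol in electronic energy at B3LYP-D3/TZVP in the gas phase (above the reactant as the data set optimised it on its own). For the balance between the two sides it gives a reaction energy of 37.0 kcal/mol in electronic energy at B3LYP-D3/TZVP in the gas phase (between the molecules of the two sides, each as the data set optimised it on its own). For the way back there is a reverse barrier in electronic energy at B3LYP-D3/TZVP in the gas phase (above the separate products, each as the data set optimised it on its own) that comes to 42.4 kcal/mol.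

That leaves the four items, one at a time. On the barrier: the blind forecast of 52.0 kcal/mol for the barrier in electronic energy at B3LYP-D3/TZVP in the gas phase (above the reactant as the data set optimised it on its own) came out 27.4 kcal/mol too low. On the character of the saddle point: the blind forecast that the transition state would be late does not hold: the transition state is central. On the new bond to hydrogen: the blind forecast of 1.40 Å for C3-H8 at the transition state came out 0.11 Å too long, which counts as a hit. On the carbon-carbon bond: the forecast of 2.05 Å for C6-C3 came out 0.10 Å too short, which counts as a hit.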